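Start with the groups on the drawing. In the pyridine `COC(=O)Cc1cccc[n:4]1` the ring carbon next to N4 carries a methylene, and that methylene bears a methyl ester. In the peracid `C[C:8](=[O:2])[O:6][OH:7]` the carbonyl carbon C8 carries a methyl group and the doubly bonded O2, and its other oxygen O6 is joined to O7, which holds H7. The whole step is drawn as `COC(=O)Cc1cccc[n:4]1.C[C:8](=[O:2])[O:6][OH:7]>>COC(=O)Cc1cccc[n+:4]1[O-:7].C[C:8]([OH:2])=[O:6]`. The step drawn here, read from left to right, is an oxidation of a pyridine at nitrogen to its N-oxide by a peracid.

On the page, N4-O7 forms and H7-O2 forms, while O7-O6 breaks and O7-H7 breaks. C8-O2 drops to a single bond and O6-C8 gains double-bond character.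

The forecaster pictured a single concerted transfer of O7 to the nitrogen lone pair. It reasoned that the ester should pull slightly on that lone pair through the methylene and raise the barrier a little. The group beside N4 was thought to get in the way of the approach to a small degree. It judged both effects small, and it expected a barrier slightly above that of an unsubstituted pyridine. The forecaster argued that a weak oxygen-oxygen bond would be replaced by a much stronger nitrogen-oxygen bond, and, mistakenly, that the carbon-oxygen double bond of the acid would add to the gain, though that double bond only replaces the one the peracid loses. It concluded that the step should run well downhill. The forecaster guessed one figure for the barrier and one for the reaction energy.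

How high is the climb? For what comes next, here the level is ωB97M-V/def2-TZVP//B3LYP-D3(BJ)/def2-SVP in the gas phase, energies are told in electronic energy and a barrier is measured from the separated molecules, save where something else is named. The calculation finds a 19.1 kcal/mol barrier in electronic energy above the separated molecules at ωB97M-V/def2-TZVP//B3LYP-D3(BJ)/def2-SVP in the gas phase. The blind forecast of 19.0 kcal/mol for the barrier in electronic energy above the separated molecules at ωB97M-V/def2-TZVP//B3LYP-D3(BJ)/def2-SVP in the gas phase turned out 0.1 kcal/mol too low, which counts as a hit.

That count starts from the two molecules kept apart. The other starting point is the minimum at the reactant end of the path. Counted from there, the saddle point stands at a 29.3 kcal/mol barrier in electronic energy above the complex of the two partners at ωB97M-V/def2-TZVP//B3LYP-D3(BJ)/def2-SVP in the gas phase. The method used for the geometries has its own figure for the distance between these two zeros. Counted from the complex of the two partners the barrier in electronic energy at B3LYP-D3(BJ)/def2-SVP in the gas phase is 16.3 kcal/mol higher than counted from the separated molecules. One caution: in a basis of this size each partner borrows the other's basis functions once the two are close, which lowers the complex and the transition state by a few kcal/mol against the separated molecules (basis-set superposition).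

Now hold the structures still and change only the method for the energy. One set of structures, the saddle point and the minima on both sides as optimised at B3LYP-D3(BJ)/def2-SVP, gives a barrier in electronic energy above the separated molecules in the gas phase of 6.0 kcal/mol at B3LYP-D3(BJ)/def2-SVP, 20.2 kcal/mol at M06-2X/6-311+G(d,p), 10.5 kcal/mol at PBE0-D3(BJ)/def2-SVP, 15.4 kcal/mol at ωB97X-D/def2-SVP and 19.1 kcal/mol at ωB97M-V/def2-TZVP. Each shift is taken against the geometry's own method. Taken one at a time, from B3LYP-D3(BJ)/def2-SVP to PBE0-D3(BJ)/def2-SVP//B3LYP-D3(BJ)/def2-SVP the barrier, counted from the separated molecules, rises by 4.5 kcal/mol; both barriers are in electronic energy in the gas phase. Next, from B3LYP-D3(BJ)/def2-SVP to ωB97X-D/def2-SVP//B3LYP-D3(BJ)/def2-SVP the barrier, counted from the separated molecules, rises by 9.4 kcal/mol; both barriers are in electronic energy in the gas phase. Then, from B3LYP-D3(BJ)/def2-SVP to M06-2X/6-311+G(d,p)//B3LYP-D3(BJ)/def2-SVP the barrier, counted from the separated molecules, rises by 14.2 kcal/mol; both barriers are in electronic energy in the gas phase.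

The last change leaves the method alone and surrounds the molecules with a continuum. Going from the gas phase to a conductor-like polarizable continuum model of toluene at B3LYP-D3(BJ)/def2-SVP, in electronic energy, lowers the barrier, counted from the separated molecules, by 1.6 kcal/mol, and going from the gas phase to the SMD (solvation model based on density) continuum model of toluene at B3LYP-D3(BJ)/def2-SVP, in electronic energy, moves the barrier, counted from the separated molecules, by 0.9 kcal/mol: the two values count as about the same. Likewise, going from the gas phase to a conductor-like polarizable continuum model of acetonitrile at B3LYP-D3(BJ)/def2-SVP, in electronic energy, lowers the barrier, counted from the separated molecules, by 3.5 kcal/mol, and going from the gas phase to the SMD (solvation model based on density) continuum model of acetonitrile at B3LYP-D3(BJ)/def2-SVP, in electronic energy, lowers the barrier, counted from the separated molecules, by 2.2 kcal/mol.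

Where does the step lead? This step ends on a reaction energy that comes to -29.4 kcal/mol in electronic energy between the minima at the two ends of the path at B3LYP-D3(BJ)/def2-SVP in the gas phase. The calculation also shows a reaction energy that comes to -26.2 kcal/mol in electronic energy between the minima at the two ends of the path at ωB97M-V/def2-TZVP//B3LYP-D3(BJ)/def2-SVP in the gas phase. It likewise yields a reaction energy that comes to -24.5 kcal/mol in electronic energy between the separate, relaxed molecules of the two sides at ωB97M-V/def2-TZVP//B3LYP-D3(BJ)/def2-SVP in the gas phase. The blind forecast of -35.0 kcal/mol for the reaction energy in electronic energy between the separate, relaxed molecules of the two sides at ωB97M-V/def2-TZVP//B3LYP-D3(BJ)/def2-SVP in the gas phase turned out 10.5 kcal/mol too low.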